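Start with the groups that the drawing puts on the reacting atoms: `O=[C:9]=[C:2](Cl)Cl.FC(F)(F)[C:4]#[CH:7]>>O=[C:9]1[C:2](Cl)(Cl)[CH:7]=[C:4]1C(F)(F)F`. The step drawn here, read from left to right, is a [2+2] cycloaddition of a ketene with an alkyne to a cyclobutenone. What sits on the ketene? C9 is its central carbon, double-bonded to oxygen and to C2, and C2 carries two chlorine atoms. What sits on the alkyne? C4 carries the trifluoromethyl group, and C7, at the other end of the triple bond, carries one hydrogen. Which end of the alkyne meets which ketene carbon? C2-C7 forms, joining the chlorine-bearing carbon to the hydrogen-bearing end of the alkyne. C9-C4 forms as well, joining the central ketene carbon to the alkyne carbon with the trifluoromethyl group. What happens to the old multiple bonds? C2-C9 drops to a single bond, and C4-C7 goes from a triple bond to a double bond. How large is the ring in the product? Count it: it has four carbons. A barrier is counted from the separated molecules; all barriers rest on electronic energies from B3LYP-D3(BJ)/def2-SVP; no structure was relaxed in a solvent model: each such model acts on the gas-phase geometries as they are. This step's barrier stands at 16.5 kcal/mol in the gas phase and at 15.5 kcal/mol in a conductor-like polarizable continuum model of toluene: the change of medium shifts the barrier by -1.0 kcal/mol. With 102 steps of this class counted, the barrier shifts by a median of -0.9 kcal/mol, in eight of ten steps by -1.5 kcal/mol to -0.2 kcal/mol; this step is one of the counted; it lies within that span. With a further step of the class in view, the class's rule gives that step's barrier in the conductor-like model of toluene as the one in the gas phase less 0.9 kcal/mol, in most cases within 0.7 kcal/mol (so far does the span reach from its median); the margin tells how well the one medium's barrier can stand in for the other's, nothing on the continuum model's accuracy; the margin of this class is larger than half of its median shift (0.7 kcal/mol against 0.9 kcal/mol): in eight of ten counted steps the barrier shifts the same way, by -1.5 kcal/mol at one end and -0.2 kcal/mol at the other, so the class gives the direction and not the size. For the step at hand, 16.5 kcal/mol less 0.9 kcal/mol gives 15.6 kcal/mol; in the conductor-like model of toluene the calculation finds 15.5 kcal/mol, and that leaves 0.1 kcal/mol, inside the margin; had nothing been taken off, 1.0 kcal/mol would lie between the two.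

How often such an estimate holds was counted on some computed cases of the class; for further cases it may hold less often.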